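Question: for the loss of a hydrogen molecule from `O=C1NCCN1` with opening of its ring, how high is the barrier, how long are the changing bonds to hydrogen at the saddle point, and where on the path does the saddle point lie?

The forecaster could see the drawn structures, the list of bonds that change, and the level and medium that were asked for. It could see no energy, no geometry and no bond order. The labelled reaction is `O=[C:9]1[NH:3]C[CH2:6][NH:1]1>>[H][H].[H]/[N:1]=[CH:6]/C[N:3]=[C:9]=O`. The reactant is a five-membered ring in which the carbonyl carbon C9 is bonded to the two nitrogen atoms N1 and N3. N3 carries H3, and C6, the ring carbon next to N1, carries H6. As drawn, C6-H6 breaks, N3-H3 breaks and C9-N1 breaks, while H3-H6 forms. The products are `[H][H]` and the open chain `[H]/[N:1]=[CH:6]/C[N:3]=[C:9]=O`. In that chain C6-N1 rises to a double bond and C9-N3 rises to a double bond. The reacting atoms H6, C6, N1, C9, N3 and H3 close a ring of six atoms at the transition state.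

From these structures the forecaster pictured a single closed loop of electron reorganisation, in which both hydrogen atoms would leave as one molecule while the ring opens. The forecaster reasoned that the carbonyl oxygen would help by taking up electron density, and that the opening of the ring would help as well. The forecaster argued that two strong bonds to hydrogen would have to be given up for one new bond between the hydrogen atoms. It reasoned that such a loss of hydrogen should be costly because the electronic rearrangement is extensive. The barrier was expected above that of ordinary thermal pericyclic steps, yet it was expected below that of a route by homolysis.

For the geometry the forecaster expected the hydrogen transfer to be advanced at the saddle point. The bond from C6 to H6 should then be stretched beyond its normal length. The new bond between the two hydrogen atoms was expected close to its final length, since the forecaster thought that such bonding sets in only at short distances. The forecaster reasoned that the bonds to hydrogen would be mostly broken and the new one mostly made. It also assumed that the products would lie above the reactant in energy. The forecaster concluded that the saddle point should be late.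

Now the calculation, geometry to begin with. The new bond between the hydrogen atoms is the place to start: the optimised saddle point has H3-H6 measuring 0.94 Å at the transition state, against H3-H6 measuring 0.76 Å at the product end of the path. The blind forecast of 0.98 Å for H3-H6 at the transition state is 0.04 Å longer than the calculated value and counts as a hit. The bond from carbon to hydrogen comes next, and here the computed path goes from C6-H6 measuring 1.11 Å at the reactant end of the path to C6-H6 measuring 1.71 Å at the transition state. On this length, the forecast of 1.45 Å for C6-H6 is 0.26 Å shorter than the calculated value. The other bond to hydrogen appears as N3-H3 measuring 1.54 Å, and the ring bond as C9-N1 measuring 1.47 Å.

The energy question needs its convention: the level is ωB97M-V/def2-TZVP//B3LYP-D3(BJ)/def2-SVP in the gas phase and the energies are given in electronic energy, unless something else is named; a barrier is counted from the minimum at the reactant end of the path. The climb from the ring to the saddle point comes out as a barrier in electronic energy above the minimum at the reactant end of the path at ωB97M-V/def2-TZVP//B3LYP-D3(BJ)/def2-SVP in the gas phase that comes to 90.7 kcal/mol. The blind forecast of 68.0 kcal/mol for the barrier in electronic energy above the minimum at the reactant end of the path at ωB97M-V/def2-TZVP//B3LYP-D3(BJ)/def2-SVP in the gas phase lies 22.7 kcal/mol under the calculated value. Across the whole step the calculation finds a reaction energy in electronic energy between the minima at the two ends of the path at ωB97M-V/def2-TZVP//B3LYP-D3(BJ)/def2-SVP in the gas phase that comes to 49.0 kcal/mol.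

What remains is the place of the saddle point on the path, and that is read from how far each bond has come. For what follows, bond orders are Wiberg bond orders in the IAO basis and charges are IAO charges, at B3LYP-D3(BJ)/def2-SVP. Of the two bonds to hydrogen that are given up, C6-H6 stands at 66% of its change in bond order at the transition state, and N3-H3 stands at 64% of its change in bond order. For the new bond, H3-H6 stands at 55% of its change in bond order. For the ring bond, C9-N1 stands at 17% of its change in bond order. The sequence is stated likewise: along the path C9-N1 lags behind C6-H6, and along the path C6-H6 and N3-H3 change together. On average the four forming and breaking bonds stand at 51% of their change in bond order at the transition state. As to the position, the blind forecast that the transition state would be late does not hold: the transition state is central.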